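Problem. Take the fragmentation `[H]/N=[C:8](\[C:7](N)=N/[H])[CH2:3][N:2](C)C>>N=[C:8]=[CH2:3].[H]/N=[C:7](\N)[N:2](C)C`, in which one molecule gives two. How high is the barrier above the reactant, and where between the two sides does the transition state lie? The saddle point and the energies are the RGD1 data set's: electronic energies at B3LYP-D3/TZVP in the gas phase, each side as the set optimised it, each molecule on its own. The set assigned the saddle point to this reaction with a trained classifier and reports no path followed from it at a DFT level. Bond orders (Wiberg, IAO basis) and IAO charges are ours, at B3LYP-D3(BJ)/def2-SVP on the set's geometries.

Solution. Read the structures as drawn. In the reactant, C8 is an imine carbon that carries two carbon neighbours: the amidine carbon C7 and the methylene carbon C3. C3 in turn holds the dimethylamino nitrogen N2. In the products, N2 sits on C7, which gives a guanidine, while C8 and C3 stay with each other as a small cumulated imine. So one new bond, N2-C7, forms. Two bonds go: C7-C8 breaks and C3-N2 breaks. The bond C3-C8 rises to a double bond. The four labelled atoms N2, C3, C8 and C7 make up the ring of four atoms at the transition state, and the amino group changes its partner across that ring.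

What does that ring look like at the saddle point? The optimised structure has lengths of 1.56 Å for N2-C7 and 1.91 Å for C7-C8 and 2.07 Å for C3-N2 at the transition state.

How far has each bond changed there? By bond order, N2-C7 has made 72% of its change in bond order, and C7-C8 has made 54% of its change in bond order. For the third bond, C3-N2 has made 60% of its change in bond order. On the forming bond against the carbon-carbon bond that breaks: at the transition state, C7-C8 is less advanced than N2-C7. For the two breaking bonds, the bond order of C7-C8 at the transition state, 0.44, and that of C3-N2, 0.40, are about the same. The remaining ring bond shows a C3-C8 bond order of 1.30 at the transition state.

Where does that place the saddle point between the two sides? Over the set, the three forming and breaking bonds have made 62% of their change in bond order on average, and this is a late transition state.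

How high is the climb? The calculation finds a barrier above the reactant that comes to 95.3 kcal/mol. What does the step cost or give back overall? The computed balance is a 21.9 kcal/mol reaction energy. For the back reaction, guanidine plus the cumulated imine, there is a reverse barrier above the separate products that comes to 73.4 kcal/mol.

Answer: a barrier of 95.3 kcal/mol above the reactant at B3LYP-D3/TZVP; a late transition state.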